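The bonds to be made and broken can be read off the labelled reaction `COC(=O)[C:8](C)=[C:6]=O.C1C[CH:7]=[CH:2]1>>COC(=O)[C@:8]1(C)[C:6](=O)[C@H:2]2CC[C@@H:7]12`. As drawn, from left to right, this step is a [2+2] cycloaddition of a ketene with an alkene to a cyclobutanone. In the ketene `COC(=O)[C:8](C)=[C:6]=O`, C8 is doubly bonded to C6, and C6 is doubly bonded to an oxygen atom. C8 also bears a methyl group and a methyl ester group, the latter attached through its carbonyl carbon. The alkene, cyclobutene `C1C[CH:7]=[CH:2]1`, has its double bond between C2 and C7. Each of these two carbons bears one hydrogen and one methylene group, and the two methylene groups are bonded to each other, closing a four-membered ring. Two bonds form: C8-C7 and C6-C2. C8-C6 drops to a single bond, and C2-C7 drops to a single bond. The product `COC(=O)[C@:8]1(C)[C:6](=O)[C@H:2]2CC[C@@H:7]12` contains a new four-membered ring of C8, C6, C2 and C7, which shares C2-C7 with the ring that came from cyclobutene. In this product C6 is a ketone carbon flanked by C8 and C2, and C8 has four carbon neighbours. The product is drawn with a defined configuration at C8, C2 and C7. The level is B3LYP-D3(BJ)/def2-SVP throughout, and the kind of energy is electronic; every barrier is taken from the separated molecules; no structure was relaxed in a solvent model: each such model acts on the gas-phase geometries as they are. This step's barrier stands at 14.2 kcal/mol in the gas phase and at 12.0 kcal/mol in a conductor-like polarizable continuum model of acetonitrile, and the shift is -2.2 kcal/mol. Taking the 72 counted steps of the class together, the shift of the barrier has -3.5 kcal/mol as its median and -5.8 kcal/mol to -1.8 kcal/mol as the span of eight in ten; this step, itself counted, lies within that span. As for a further step of this class, take 3.5 kcal/mol off its barrier in the gas phase to estimate the one in the conductor-like model of acetonitrile, in most cases within 2.3 kcal/mol, the span's greatest distance from the median; the margin takes up the spread of the shift: how near a continuum model comes to a real solvent is another matter; the margin of this class is larger than half of its median shift (2.3 kcal/mol against 3.5 kcal/mol): in eight of ten counted steps the barrier shifts the same way, by -5.8 kcal/mol at one end and -1.8 kcal/mol at the other. For the step at hand, 14.2 kcal/mol less 3.5 kcal/mol gives 10.7 kcal/mol; in the conductor-like model of acetonitrile the calculation finds 12.0 kcal/mol, a distance of 1.3 kcal/mol, inside the margin; had nothing been taken off, 2.2 kcal/mol would lie between the two.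

How often such an estimate holds was counted on some computed cases of the class; for further cases it may hold less often.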